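`COC[S@:4](=O)[O:6][CH2:2][C:7](Cl)=[CH2:3]`

The bond to be made is C3-S4 and the bond to be broken is C2-O6, in the reaction as drawn: `COC[S@:4](=O)[O:6][CH2:2][C:7](Cl)=[CH2:3]>>COC[S:4](=O)([CH2:3][C:7](Cl)=[CH2:2])=[O:6]`. As drawn, from left to right, this step is a [2,3] rearrangement of an allyl sulfinate to an allyl sulfone. In the reactant, S4 carries the methoxymethyl group, a doubly bonded oxygen and O6, and O6 is joined to the methylene carbon C2. C2 is attached to C7, which bears the chlorine and is doubly bonded to the methylene end C3. In the product, S4 is bonded to C3 and keeps both oxygens. C7-C2 rises to a double bond and C3-C7 drops to a single bond. O6-S4 rises to a double bond as drawn. The saddle point and the minima on both sides were optimised at B3LYP-D3(BJ)/def2-SVP, and at the saddle point the reacting atoms S4, O6, C2, C7 and C3 form a ring of five atoms.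

Three questions are open. How high does that saddle point stand above the reactant? Does the step release energy or take it up? And how far do these numbers differ when the same structures are taken to other levels as single points?

Energies are given in electronic energy at B3LYP-D3(BJ)/def2-SVP in the gas phase and a barrier is counted from the reactant at its lowest located minimum, unless something else is named. The calculation gives the step a barrier that comes to 35.4 kcal/mol above the reactant at its lowest located minimum, in electronic energy at B3LYP-D3(BJ)/def2-SVP in the gas phase. Its two ends are separated by a reaction energy of 2.7 kcal/mol between the reactant and the product, each at its lowest located minimum, in electronic energy at B3LYP-D3(BJ)/def2-SVP in the gas phase.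

One basis set after another comes first. A single point at B3LYP-D3(BJ)/def2-TZVP keeps the optimised structures and changes the basis set alone. Here the step has a barrier that comes to 27.4 kcal/mol above the reactant at its lowest located minimum, in electronic energy at B3LYP-D3(BJ)/def2-TZVP//B3LYP-D3(BJ)/def2-SVP in the gas phase. These single points also yield a reaction energy of -12.1 kcal/mol between the reactant and the product, each at its lowest located minimum, in electronic energy at B3LYP-D3(BJ)/def2-TZVP//B3LYP-D3(BJ)/def2-SVP in the gas phase. With B3LYP-D3(BJ)/def2-SVP as the reference, B3LYP-D3(BJ)/def2-TZVP//B3LYP-D3(BJ)/def2-SVP gives a barrier, counted from the reactant at its lowest located minimum, that is 8.0 kcal/mol lower, in electronic energy in the gas phase.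

Now one functional after another. A single point at PBE0-D3(BJ)/def2-SVP changes the functional and stays with the basis set of the optimisation. The step then shows a barrier that comes to 36.7 kcal/mol above the reactant at its lowest located minimum, in electronic energy at PBE0-D3(BJ)/def2-SVP//B3LYP-D3(BJ)/def2-SVP in the gas phase. For its two ends the calculation has a reaction energy of -1.5 kcal/mol between the reactant and the product, each at its lowest located minimum, in electronic energy at PBE0-D3(BJ)/def2-SVP//B3LYP-D3(BJ)/def2-SVP in the gas phase. With B3LYP-D3(BJ)/def2-SVP as the reference, PBE0-D3(BJ)/def2-SVP//B3LYP-D3(BJ)/def2-SVP gives a barrier, counted from the reactant at its lowest located minimum, that is 1.3 kcal/mol higher, in electronic energy in the gas phase.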